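`FC(F)[C:4]#[N+:1][S-:3].N#CC/[N:9]=[CH:6]/c1ccccc1`

A difluoromethyl group sits on C4, a cyanomethyl group on N9, and a phenyl group and one hydrogen on C6, in the reaction as drawn: `FC(F)[C:4]#[N+:1][S-:3].N#CC/[N:9]=[CH:6]/c1ccccc1>>N#CC[N:9]1[C:4](C(F)F)=[N:1][S:3][C@H:6]1c1ccccc1`.

Which molecule brings which reacting atoms? The nitrile sulfide `FC(F)[C:4]#[N+:1][S-:3]` brings the chain C4, N1 and S3, with a triple bond between C4 and N1, a formal positive charge on N1 and a formal negative charge on S3. The imine `N#CC/[N:9]=[CH:6]/c1ccccc1` brings N9 and C6, joined by a double bond.

As drawn, from left to right, this step is a 1,3-dipolar cycloaddition of a nitrile sulfide to an imine.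

What stands on the product side? The product `N#CC[N:9]1[C:4](C(F)F)=[N:1][S:3][C@H:6]1c1ccccc1` is one molecule with no formal charges, built on a five-membered ring of N9, C4, N1, S3 and C6.

Which bonds are new? Two bonds form. C4-N9 joins the carbon end of the nitrile sulfide to the imine nitrogen, and S3-C6 joins the sulfur end to the imine carbon.

Which bonds are gone? No bond breaks as drawn. C4-N1, drawn triple in the nitrile sulfide, is drawn double in the ring, and N9-C6 drops to a single bond.

What do the two imine atoms carry in the product? C6 has four different substituents: N9, S3, the phenyl group and its hydrogen. The product is drawn with one configuration at this centre. N9 has three single bonds, to C4, to C6 and to the methylene carbon of the cyanomethyl group.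

By reaction energy is meant the difference between the separate, relaxed molecules of the two sides; one set of geometries, optimised at B3LYP-D3(BJ)/def2-SVP, serves both levels; electronic energies in the gas phase are used throughout.

At M06-2X/def2-TZVP this step's reaction energy is -47.6 kcal/mol; at ωB97M-V/def2-TZVP it is -52.6 kcal/mol; that is a shift of -5.0 kcal/mol.

Among the 69 steps counted for this class, the median shift is -4.5 kcal/mol and eight of ten fall between -5.3 kcal/mol and -3.7 kcal/mol; among those counted, this step lies inside that span.

For a further step of this class, take 4.5 kcal/mol off the value at M06-2X/def2-TZVP, and the result estimates its reaction energy at ωB97M-V/def2-TZVP, usually to within 0.8 kcal/mol, that span's farthest reach from its median; that margin is on the change of level alone.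

For this step the rule yields -47.6 kcal/mol less 4.5 kcal/mol, that is -52.1 kcal/mol; at ωB97M-V/def2-TZVP the calculation gives -52.6 kcal/mol; the difference, 0.5 kcal/mol, is inside the margin.

How often such an estimate holds was counted on some computed cases of the class; for further cases it may hold less often.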